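`O=[C:2]1[CH:5]=[CH:6][C@@:3]1(F)c1ccoc1`

Which bonds have to be made and broken between C2, C3, C5 and C6 in `O=[C:2]1[CH:5]=[CH:6][C@@:3]1(F)c1ccoc1>>O=[C:2]=[CH:5]/[CH:6]=[C:3](/F)c1ccoc1`?

The step drawn here, read from left to right, is an electrocyclic ring opening of a cyclobutenone to a vinylketene.

Take the bonds one at a time. C2-C3 is the one bond that breaks, and it is a single bond of the ring. No new bond joins two atoms that were apart, so the rest of the change lies in the order of bonds already present. C2-C5 rises to a double bond. C6-C3 rises to a double bond. C5-C6 drops to a single bond. All four changes belong to this one step, and they involve the same four carbons.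

Now look at what those carbons carry. The reactant is a four-membered ring that runs C2, C5, C6, C3 and back to C2. C2 is the carbonyl carbon, with its oxygen doubly bonded outside the ring. C5 and C6 each carry one hydrogen and share the double bond of the ring. C3 is the saturated ring carbon and a stereocentre: besides its bonds to C2 and C6, it carries a fluorine and a furan ring, attached through a beta carbon of the furan.

The product is an open chain. New in it is the ketene unit, in which C2 has double bonds to its oxygen and to C5. Also new is the double bond between C6 and C3, drawn with the fluorine on C3 trans to C5. C3 is now a stereocentre no longer.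

Electronic energies in the gas phase, barriers from the minimum at the reactant end of the path; both levels on geometries from B3LYP-D3(BJ)/def2-SVP. At B3LYP-D3(BJ)/def2-SVP this step's barrier is 22.0 kcal/mol, at B3LYP-D3(BJ)/def2-TZVP 21.2 kcal/mol: a move by -0.8 kcal/mol. Among the 95 steps of its class computed alike the median move is -1.4 kcal/mol; between -1.9 kcal/mol and -1.1 kcal/mol lie eight of ten: this step lies over the upper end of that span. For a next step of this class computed alike: add the class's median to the barrier at B3LYP-D3(BJ)/def2-SVP and allow for 0.5 kcal/mol: in eight of ten or more of these steps the sum lay that near the barrier at B3LYP-D3(BJ)/def2-TZVP. This step's own sum, 20.6 kcal/mol, misses its barrier at B3LYP-D3(BJ)/def2-TZVP by 0.6 kcal/mol: more than the allowance; without the median added the miss is 0.8 kcal/mol; this step is one of the 95 steps counted.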